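Notes, reactant end of the path, every bond still as drawn. The partners are the alcohol `CCO` and the ketone `O=C(c1ccoc1)C1CC1`, and the whole step, with labels on the reacting atoms, is `C[CH2:4][OH:6].c1cc([C:9](C2CC2)=[O:3])co1>>C[CH:4]=[O:6].c1cc([C@H:9](C2CC2)[OH:3])co1`. The step drawn here, read from left to right, is an uncatalysed transfer of two hydrogens from an alcohol to a carbonyl group.

Left side, atom by atom. In the alcohol, C4 carries a methyl group, O6 and H4, and H6 sits on O6. In the ketone, C9 is double-bonded to O3 and also carries a three-membered cyclopropyl ring and a five-membered furan ring. Right side: the former H4 now sits on C9 and the former H6 sits on O3. Each atom of the alcohol's carbon-oxygen unit has given away one hydrogen, and each atom of the ketone's carbonyl group has taken one. Written out by label, H4-C9 forms and H6-O3 forms. H4-C4 breaks and O6-H6 breaks. C4-O6 rises to a double bond. C9-O3 drops to a single bond. What stands on the right is acetaldehyde `C[CH:4]=[O:6]` and the secondary alcohol `[OH:3][C@H:9](c1ccoc1)C1CC1`, with C9 drawn as a stereocentre. The two hydrogens H4 and H6 travel, between the four atoms C4, O6, C9 and O3, and they are what to track.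

Housekeeping for everything below. The level is B3LYP-D3(BJ)/def2-SVP in the gas phase, the energies are given in electronic energy and a barrier is counted from the complex of the two partners, unless something else is named. The bond orders are of Wiberg's kind, in the IAO basis.

For H4 and H6, each with its old and its new partner, the point at 26% of the stretch of the path in which the bonds change has an electronic energy at B3LYP-D3(BJ)/def2-SVP in the gas phase of 20.1 kcal/mol above the complex of the two partners, with 1.69 Å for H4-C9 (bond order 0.11), 1.46 Å for H6-O3 (0.17), 1.12 Å for H4-C4 (0.82), 0.99 Å for O6-H6 (0.70).

Where does the transition state lie? The transition state comes at 49% of the stretch of the path in which the bonds change. Judged by how far the bond changes have come at the transition state, 54% on average (under 40% early, over 60% late), the transition state is central; the per cent of the stretch says where it lies on the way, which is another measure. The path has a single stage.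

How high is that saddle point? The climb to it comes out as a barrier of 35.1 kcal/mol at B3LYP-D3(BJ)/def2-SVP in the gas phase, in electronic energy, above the complex of the two partners. Right beside it stands a barrier of 38.8 kcal/mol at ωB97M-V/def2-TZVP//B3LYP-D3(BJ)/def2-SVP in the gas phase, in electronic energy, above the complex of the two partners.

How do the two bonds at H4 compare at that point? At the transition state, H4-C4 and H4-C9 are about equally far along. And the two at H6? H6-O3 and O6-H6 are about equally far along at the transition state.

Back to H4 and H6 once more, the point at 50% of the stretch of the path in which the bonds change has an electronic energy at B3LYP-D3(BJ)/def2-SVP in the gas phase of 35.0 kcal/mol above the complex of the two partners, with 1.32 Å for H4-C9 (bond order 0.49), 1.11 Å for H6-O3 (0.54), 1.36 Å for H4-C4 (0.42), 1.29 Å for O6-H6 (0.34). The path goes on beyond the point at 50% of that stretch: the energy there is still 24.5 kcal/mol above the minimum at the product end of the path. The calculation gives a 10.5 kcal/mol reaction energy at B3LYP-D3(BJ)/def2-SVP in the gas phase, in electronic energy, between the minima at the two ends of the path.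

Do H6-O3 and H4-C9 change together, or one after the other? Along the path H6-O3 and H4-C9 change together. For the two bonds that form, H6-O3 is half changed at 45% of the stretch of the path in which the bonds change, and H4-C9 is half changed at 49% of that stretch.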